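Look first at what sits where. The starting material is a five-membered carbon ring with two double bonds, drawn with labels as `Brc1ccc([C:5]2=[CH:9][CH:8]=[CH:7][C@H:1]2[SiH3:2])cc1`. C1 is its one saturated carbon, and it carries the silyl group and a hydrogen. C1 has two ring neighbours. C7 carries a hydrogen, while C5 carries the bromophenyl group. Both neighbours are doubly bonded carbons, C7 to C8 and C5 to C9.

The silyl group can move to either neighbour, and that is the fork. Path 1 takes it to C7: `Brc1ccc([C:5]2=[CH:9][CH:8]=[CH:7][C@H:1]2[SiH3:2])cc1>>Brc1ccc([C:5]2=[CH:1][C@H:7]([SiH3:2])[CH:8]=[CH:9]2)cc1`. Si2-C7 forms and Si2-C1 breaks. C1-C5 rises to a double bond and C8-C9 rises to a double bond; C7-C8 drops to a single bond and C9-C5 drops to a single bond. The product, `[SiH3:2][C@@H:7]1[CH:8]=[CH:9][C:5](c2ccc(Br)cc2)=[CH:1]1`, keeps the bromophenyl group on the doubly bonded C5 and has the silyl group on C7.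

Path 2 takes the silyl group to C5: `Brc1ccc([C:5]2=[CH:9][CH:8]=[CH:7][C@@H:1]2[SiH3:2])cc1>>Brc1ccc([C@:5]2([SiH3:2])[CH:1]=[CH:7][CH:8]=[CH:9]2)cc1`. The starting material is drawn here as the mirror image of the one above, but either enantiomer can take either path. Si2-C5 forms and Si2-C1 breaks. C1-C7 rises to a double bond and C9-C8 rises to a double bond; C5-C9 drops to a single bond and C8-C7 drops to a single bond. The product, `[SiH3:2][C:5]1(c2ccc(Br)cc2)[CH:1]=[CH:7][CH:8]=[CH:9]1`, has the silyl and bromophenyl groups on the same saturated carbon, C5.

The forecaster thought that the receiving carbon would tell the two paths apart. On path 2 the silicon would have to approach a carbon already bearing the aryl group, and the two groups would get in each other's way. The forecaster argued that the path 2 product would lose the conjugation of the aryl group with the diene, and that some of this penalty would be felt at the transition state. At C7 the silicon should meet a plain hydrogen, and the aryl group should stay conjugated throughout. The forecaster expected that path 1 would have the lower barrier. The forecaster reasoned that the two transition states would share much of their geometry, and it guessed a size for the gap.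

For the numbers that come next, what follows is electronic energy at ωB97M-V/def2-TZVP on geometries from B3LYP-D3(BJ)/def2-SVP in the gas phase wherever nothing else is named, with each barrier counted from the reactant at its lowest located minimum. The blind forecast that path 1 would have the lower barrier holds: the barrier in electronic energy above the reactant at its lowest located minimum at ωB97M-V/def2-TZVP//B3LYP-D3(BJ)/def2-SVP in the gas phase on path 1, 12.5 kcal/mol, is lower than that on path 2, 14.5 kcal/mol. As for the size of the gap, the blind forecast of 3.0 kcal/mol for the gap by which path 1 would lie below the other, both barriers taken in electronic energy above the reactant at its lowest located minimum at ωB97M-V/def2-TZVP//B3LYP-D3(BJ)/def2-SVP in the gas phase, came out 1.0 kcal/mol too large, which counts as a hit. Path 1 is favoured over path 2, of the paths computed, and the barrier in electronic energy above the reactant at its lowest located minimum at ωB97M-V/def2-TZVP//B3LYP-D3(BJ)/def2-SVP in the gas phase of path 2 lies 2.0 kcal/mol above that of path 1.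

What do the two transition states look like? For this question, bond orders are Wiberg bond orders in the IAO basis, at B3LYP-D3(BJ)/def2-SVP. Start with the new bond to silicon on each path. Si2-C7 has made 52% of its change in bond order at the transition state of path 1, and Si2-C5 has made 53% of its change in bond order at the transition state of path 2. The transition state is central in both paths. Set side by side, the two paths are about the same in the mean share of their change in bond order that the two forming and breaking bonds have made, the share of its change in bond order that Si2-C1 has made and the synchronicity, all at the transition state.

Next come the two products drawn above. The reaction energy in electronic energy between the separate, relaxed molecules of the two sides at ωB97M-V/def2-TZVP//B3LYP-D3(BJ)/def2-SVP in the gas phase on path 1, 0.7 kcal/mol, is lower than that on path 2, 5.4 kcal/mol. For a second look at the two barriers, the barrier in electronic energy above the reactant at its lowest located minimum at B3LYP-D3(BJ)/def2-SVP in the gas phase on path 2, 17.2 kcal/mol, is higher than that on path 1, 14.7 kcal/mol.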